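What has to be made and what has to be broken to get from the left side to the right side of `CC[C:3](C)=[N+:5]=[N-:7].C[C:4]#[C:9]C=O>>CC[C@:3]1(C)[N:5]=[N:7][C:4](C)=[C:9]1C=O`?

As drawn, from left to right, this step is a 1,3-dipolar cycloaddition of a diazo compound to an alkyne.

The bonds to make are C3-C9 and N7-C4, and each joins an atom of the diazo compound to an atom of the alkyne. No bond is drawn as breaking outright: C3-N5 drops to a single bond, and C9-C4 drops to a double bond. On the left stands the diazo compound `CC[C:3](C)=[N+:5]=[N-:7]`, a chain of C3, N5 and N7 with a formal positive charge on N5 and a formal negative charge on N7. C3 carries a methyl group and an ethyl group and no hydrogen. Its partner is the alkyne `C[C:4]#[C:9]C=O`, where C4 carries a methyl group and C9 an aldehyde group. On the right stands one molecule, `CC[C@:3]1(C)[N:5]=[N:7][C:4](C)=[C:9]1C=O`, with a ring of five atoms: C3, N5, N7, C4 and C9 in that order. N5 and N7 are drawn with a double bond in the ring, and the formal charges of the left side are gone. C3 has four different neighbours, the methyl group, the ethyl group, N5 and C9, and is drawn as a stereocentre of one configuration.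

One set of geometries, optimised at B3LYP-D3(BJ)/def2-SVP, serves both levels; a reaction energy is the difference between the separate, relaxed molecules of the two sides; electronic energies in the gas phase are used throughout.

At M06-2X/def2-TZVP this step's reaction energy is -59.4 kcal/mol; at ωB97M-V/def2-TZVP it is -64.8 kcal/mol, a shift of -5.4 kcal/mol.

In this class, with 479 steps counted, shifts run from -6.2 kcal/mol to -4.4 kcal/mol in eight cases of ten, with a median of -5.3 kcal/mol; among those counted, this step lies inside that span.

For a further step of this class, the reaction energy at ωB97M-V/def2-TZVP is estimated as the one at M06-2X/def2-TZVP less 5.3 kcal/mol, allowing 0.9 kcal/mol, that span's farthest reach from its median; that margin is on the change of level alone.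

For this step the rule yields -59.4 kcal/mol less 5.3 kcal/mol, that is -64.7 kcal/mol; at ωB97M-V/def2-TZVP the calculation gives -64.8 kcal/mol; 0.1 kcal/mol apart, inside the margin.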